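`Cl[C:4]#[N+:6][N-:7]c1ccccc1.Cl[C:3]#[CH:2]`

Chlorine sits on C4 of `Cl[C:4]#[N+:6][N-:7]c1ccccc1`, a phenyl ring sits on N7, and N6 stands between them, with a formal positive charge on N6 and a formal negative charge on N7. The partner `[CH:2]#[C:3]Cl` bears a chlorine on C3 and a hydrogen on C2. The reaction as drawn is `Cl[C:4]#[N+:6][N-:7]c1ccccc1.Cl[C:3]#[CH:2]>>Cl[c:4]1[n:6][n:7](-c2ccccc2)[cH:2][c:3]1Cl`. Two bonds form, C4-C3 and N7-C2, and the reacting atoms make a ring of five atoms at the transition state. In the drawn product, chlorine remains on C4 and on C3, hydrogen remains on C2, and the phenyl ring remains on N7.

As drawn, from left to right, this step is a 1,3-dipolar cycloaddition of a nitrile imine to an alkyne.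

The forecaster reasoned that the chlorine on C3 should lower the empty orbital of the alkyne and help the nitrile imine engage it. It thought that pairing C2 with N7 should suit the orbitals less well than the other orientation. It expected a barrier a bit above that of a nitrile imine with a plain alkyne. The forecaster pictured a high-energy nitrile imine turning two pi bonds into two new sigma bonds inside a pyrazole ring, and it expected a strongly downhill step.

The question now is how high the saddle point stands, and in which currency. Here the level is ωB97M-V/def2-TZVP//B3LYP-D3(BJ)/def2-SVP in the gas phase, energies are told in electronic energy and a barrier is measured from the separated molecules, save where something else is named. The calculation gives a 6.6 kcal/mol barrier at ωB97M-V/def2-TZVP//B3LYP-D3(BJ)/def2-SVP in the gas phase, in electronic energy, above the separated molecules. The blind forecast of 14.0 kcal/mol for the barrier in electronic energy above the separated molecules at ωB97M-V/def2-TZVP//B3LYP-D3(BJ)/def2-SVP in the gas phase lies 7.4 kcal/mol over the calculated value.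

Zero-point energy is the vibrational energy that a molecule retains even in its lowest vibrational state. Including it yields a 6.8 kcal/mol barrier at ωB97M-V/def2-TZVP//B3LYP-D3(BJ)/def2-SVP in the gas phase, in electronic energy with zero-point energy, above the separated molecules. Enthalpy comes next, with a 6.5 kcal/mol barrier at ωB97M-V/def2-TZVP//B3LYP-D3(BJ)/def2-SVP in the gas phase, in enthalpy, above the separated molecules. Free energy brings a 17.2 kcal/mol barrier at ωB97M-V/def2-TZVP//B3LYP-D3(BJ)/def2-SVP in the gas phase, in free energy (harmonic, 1 atm), above the separated molecules. Treating the low modes after Grimme yields an 18.1 kcal/mol barrier at ωB97M-V/def2-TZVP//B3LYP-D3(BJ)/def2-SVP in the gas phase, in free energy (low modes after Grimme, 1 atm), above the separated molecules. The change of standard state brings a 15.4 kcal/mol barrier at ωB97M-V/def2-TZVP//B3LYP-D3(BJ)/def2-SVP in the gas phase, in free energy (harmonic, 1 M), above the separated molecules. With both treatments applied, the step has a 16.2 kcal/mol barrier at ωB97M-V/def2-TZVP//B3LYP-D3(BJ)/def2-SVP in the gas phase, in free energy (low modes after Grimme, 1 M), above the separated molecules.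

The functional and basis set form a separate question. Keeping the structures of the saddle point and of the minima on both sides as B3LYP-D3(BJ)/def2-SVP gave them, the barrier in electronic energy above the separated molecules in the gas phase is 3.0 kcal/mol at B3LYP-D3(BJ)/def2-SVP, 7.5 kcal/mol at B3LYP/6-31G(d), 5.5 kcal/mol at M06-2X/6-311+G(d,p), 8.5 kcal/mol at ωB97X-D/def2-TZVP and 6.6 kcal/mol at ωB97M-V/def2-TZVP.

Continuum solvent enters last, where the barrier, counted from the separated molecules, rises by 1.2 kcal/mol on the way from the gas phase into a conductor-like polarizable continuum model of acetonitrile, at B3LYP-D3(BJ)/def2-SVP, in electronic energy. With the second solvent, the barrier, counted from the separated molecules, moves by 0.7 kcal/mol on the way from the gas phase into a conductor-like polarizable continuum model of toluene, at B3LYP-D3(BJ)/def2-SVP, in electronic energy: the two values count as about the same.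

The step ends in `Clc1cn(-c2ccccc2)nc1Cl`. The path shows a -117.2 kcal/mol reaction energy at ωB97M-V/def2-TZVP//B3LYP-D3(BJ)/def2-SVP in the gas phase, in electronic energy, between the minima at the two ends of the path. The step has a -120.5 kcal/mol reaction energy at ωB97M-V/def2-TZVP//B3LYP-D3(BJ)/def2-SVP in the gas phase, in electronic energy, between the separate, relaxed molecules of the two sides. The blind forecast of -74.0 kcal/mol for the reaction energy in electronic energy between the separate, relaxed molecules of the two sides at ωB97M-V/def2-TZVP//B3LYP-D3(BJ)/def2-SVP in the gas phase lies 46.5 kcal/mol over the calculated value.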